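Question: for the addition of `[N-:3]=[N+:4]=[O:7]` to `[CH2:2]=[C:6](CC)C(=O)OC`, giving `CC[C@@]1(C(=O)OC)CN=NO1`, how high is the barrier, how long are the two new bonds at the transition state, and where on the way from reactants to product does that transition state lie?

On seeing the structures, the forecaster thought of a cycloaddition in which a three-atom unit adds across the terminal double bond. The forecaster reasoned that the triatomic molecule would be a reluctant reactant, because its linear and strongly bonded frame should have to bend before either end could bond. A high barrier was therefore expected, and the forecaster thought that the ester group should bring it somewhat below what a plain alkene would need. The forecaster judged the terminal nitrogen to be the more nucleophilic end, probably mistakenly, since in this molecule that end is usually taken to be the oxygen; on the forecaster's premise, N3-C2 should be the more developed of the two new bonds at the transition state. O7-C6 was expected to be a good deal longer, because the forecaster thought that oxygen would bond more weakly at that stage and that C6 would be harder to reach with its ethyl and ester groups. The forecaster reasoned that a bent three-atom unit with one bond developed and the other still long should mean a transition state in the middle of the way.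

Now the structures as drawn. The labelled reaction is `[N-:3]=[N+:4]=[O:7].CC[C:6](C(=O)OC)=[CH2:2]>>CC[C@:6]1(C(=O)OC)[O:7][N:4]=[N:3][CH2:2]1`. To name the two molecules, partner A is `[N-:3]=[N+:4]=[O:7]`, which bears N3, N4 and O7, and partner B is `[CH2:2]=[C:6](CC)C(=O)OC`, which bears C2 and C6. C6 bears the ethyl group and the ester group, while C2 is the methylene end of the double bond. O7-C6 forms and N3-C2 forms, so a ring closes through O7, N4, N3, C2 and C6. In the drawn product C6-C2 drops to a single bond, and so does N4-O7.

The geometry comes next. In the calculation, the path has a single stage. The reacting atoms stand in a ring of five atoms at the saddle point, with the ester carbonyl group s-cis to the reacting C6-C2 double bond. On the nitrogen side the optimised structure has an N3-C2 distance of 1.93 Å at the transition state, against an N3-C2 distance of 1.47 Å at the product end of the path. For this bond, the blind forecast of 2.05 Å for N3-C2 at the transition state came out 0.12 Å too long, which counts as a hit. On the oxygen side the same structure shows an O7-C6 distance of 2.15 Å, against an O7-C6 distance of 1.45 Å at the product end of the path. The blind forecast of 2.45 Å for O7-C6 at the transition state came out 0.30 Å too long.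

How far have the bonds come at that point? A word on terms: by bond order is meant the Wiberg bond order in the IAO basis, by charge the IAO charge, at B3LYP-D3(BJ)/def2-SVP. Between the two new bonds, the bond order of N3-C2 at the transition state, 0.49, is larger than that of O7-C6, 0.28. Measured against the product, N3-C2 has covered 49% of the way to its product bond order at the transition state, and O7-C6 has covered 31% of the way to its product bond order. As a single figure, on average the two forming bonds stand at 40% of their change in bond order. On the place of the saddle point along the way, the blind forecast that the transition state would be central holds: the saddle point is central.

What does it cost to get there? The convention: energies are given in electronic energy at M06-2X/def2-TZVP//B3LYP-D3(BJ)/def2-SVP in the gas phase, unless something else is named, and a barrier is counted from the separated molecules. Bending the triatomic molecule takes 33.9 kcal/mol of electronic energy to distort partner A into its transition-state shape at B3LYP-D3(BJ)/def2-SVP in the gas phase. The alkene needs 8.6 kcal/mol of electronic energy to distort partner B into its transition-state shape at B3LYP-D3(BJ)/def2-SVP in the gas phase. Set against these costs is an electronic interaction energy of -20.5 kcal/mol between the two distorted partners at the transition state at B3LYP-D3(BJ)/def2-SVP in the gas phase. The product side is reached with a reaction energy of -7.7 kcal/mol in electronic energy between the separate, relaxed molecules of the two sides at M06-2X/def2-TZVP//B3LYP-D3(BJ)/def2-SVP in the gas phase. Across the methods, the barrier in electronic energy above the separated molecules in the gas phase, always with the saddle point and the minima on both sides as optimised at B3LYP-D3(BJ)/def2-SVP, comes to 22.1 kcal/mol at B3LYP-D3(BJ)/def2-SVP, 27.3 kcal/mol at M06-2X/6-311+G(d,p), 25.0 kcal/mol at PBE0-D3(BJ)/def2-TZVP, 26.5 kcal/mol at ωB97X-D/def2-SVP and 31.0 kcal/mol at M06-2X/def2-TZVP. As to the height of the climb, the blind forecast of 29.0 kcal/mol for the barrier in electronic energy above the separated molecules at M06-2X/def2-TZVP//B3LYP-D3(BJ)/def2-SVP in the gas phase came out 2.0 kcal/mol too low, which counts as a hit.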